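Two bonds have to be made in `[CH:8]#[N+:3][CH2-:4].CC(=O)[C:7](C)=[CH2:1]>>CC(=O)[C@:7]1(C)[CH:8]=[N:3][CH2:4][CH2:1]1`: C8-C7 and C4-C1. No bond breaks; C7-C1 drops to a single bond. As drawn, from left to right, this step is a 1,3-dipolar cycloaddition of a nitrile ylide to an alkene. The ylide is `[CH:8]#[N+:3][CH2-:4]`, a chain of three heavy atoms: C8, N3 and C4. C8 carries one hydrogen and is drawn with a triple bond to N3. N3 carries the formal positive charge, and C4, a methylene end with two hydrogens, carries the formal negative charge. Each carbon end of the ylide bears hydrogen alone, with no further substituent. The alkene is `CC(=O)[C:7](C)=[CH2:1]`, and its two alkene carbons differ. C1 is a terminal methylene carbon with two hydrogens. C7 carries no hydrogen: it bears a methyl group and an acetyl group. The carbonyl carbon of the acetyl group is bonded directly to C7, so the carbonyl group stands next to a reacting atom. Its carbon-oxygen double bond is drawn the same on both sides of the reaction.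

Each new bond joins a carbon end of the ylide to a carbon of the alkene. C8, with its one hydrogen, bonds to C7, the carbon with the two groups, and C4 bonds to C1, so methylene meets methylene at that end. The product `CC(=O)[C@:7]1(C)[CH:8]=[N:3][CH2:4][CH2:1]1` holds a five-membered ring with one nitrogen atom in it, and it carries no formal charge. The ylide supplies C8, N3 and C4 to the ring, the alkene C7 and C1. Going round the ring, C7 is bonded to C8, C8 to N3, N3 to C4, C4 to C1, and C1 back to C7. The triple bond drawn in the ylide appears in the product as the double bond of a cyclic imine, and C8 keeps its hydrogen. C7 now has four different neighbours, namely the acetyl group, the methyl group, C8 and C1, and it is drawn with one definite configuration. C1 and C4 stand side by side in the ring as two methylene groups.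

Energies are electronic, at B3LYP-D3(BJ)/def2-SVP in the gas phase, counted from the complex of the two partners; how far a bond has come means the share made of its change in Wiberg bond order between the path's two ends. 6.7 kcal/mol is the barrier, -60.7 kcal/mol the reaction energy. The saddle point in numbers: C8-C7 2.50 Å (bond order 0.18) and C4-C1 2.39 Å (bond order 0.27). There the two forming bonds have come 23% of their way on the mean; in its class, 166 steps computed alike, the median is 23% and eight of ten lie between 17% and 27%: this step lies inside that span. Cut in two at their median reaction energy, -61.9 kcal/mol, these steps part so: the more downhill half has its saddle points at a median of 22%, the other half at 24%: in this class the bonds have come less far at the saddle points of the more downhill steps; this step is of the less downhill half. Three classes computed alike, in the order of their median reaction energies, each with that median and with the median of how far the bonds have come at its saddle points: this step's class, 166 steps: -61.9 kcal/mol, 23%; a [2+2] cycloaddition of a ketene with a carbonyl compound to a beta-lactone, 342 steps: -30.7 kcal/mol, 34%; a 1,3-dipolar cycloaddition of nitrous oxide to an alkene, 71 steps: +0.9 kcal/mol, 42%. A next step of this step's class has 6 points to allow for around the class's median: eight of ten or more of its steps keep within that; less far the more downhill that next step is. For steps of this kind the more reliable ωB97M-V/def2-TZVP puts the reaction energy about 8 kcal/mol lower than B3LYP-D3(BJ)/def2-SVP does, which would make it about -69 kcal/mol for this step. At ωB97M-V/def2-TZVP the median reaction energy for this step's class would be about -70 kcal/mol in place of -61.9 kcal/mol. At ωB97M-V/def2-TZVP the median reaction energy for the 1,3-dipolar cycloaddition of nitrous oxide to an alkene would be about -5 kcal/mol in place of +0.9 kcal/mol, so over half of the steps counted for it are downhill, not uphill.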